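Study notes, groups at the reacting atoms as drawn in `CC(C)[C-:5]([CH:2]=[CH2:6])[N+:3]#[C:8]C>>CC(C)[C:5]1=[CH:2][CH2:6][C:8](C)=[N:3]1`: C5 carries an isopropyl group, C8 a methyl group, and C6 is the methylene end of a vinyl group. The step drawn here, read from left to right, is a 1,5-electrocyclisation of a C-vinyl nitrile ylide. On the left stands an open-chain ylide: C5 bears the formal negative charge and is bonded to C2 and N3, and N3 bears the formal positive charge and a triple bond to C8. On the right stands a five-membered ring of C5, C2, C6, C8 and N3, with no formal charges. C8-C6 forms and closes that ring; it is the one new bond, and no bond breaks. C5-C2 rises to a double bond, and C2-C6 drops to a single bond. The triple bond at N3 is a double bond on the product side. C6 is the one ring atom with single bonds alone, and it stands between C2 and C8. Each reaction energy is taken between the reactant and the product, each at its lowest located minimum; one set of geometries, optimised at B3LYP-D3(BJ)/def2-SVP, serves both levels; the energies are electronic, in the gas phase. This step's reaction energy reads -43.1 kcal/mol at B3LYP-D3(BJ)/def2-SVP and -41.9 kcal/mol at B3LYP-D3(BJ)/def2-TZVP; that is a shift of +1.2 kcal/mol. Within the class, over 99 counted steps, the median shift is +1.2 kcal/mol, with eight of ten between +0.6 kcal/mol and +1.9 kcal/mol; among those counted, this step lies inside that span. For a further step in this class, the class's rule gives its reaction energy at B3LYP-D3(BJ)/def2-TZVP as the one at B3LYP-D3(BJ)/def2-SVP plus 1.2 kcal/mol, with a margin of 0.7 kcal/mol, that span's farthest reach from its median; the margin is on the shift between the two levels alone, not on how accurate either level is. On this step -43.1 kcal/mol plus 1.2 kcal/mol gives -41.9 kcal/mol, which is the value computed at B3LYP-D3(BJ)/def2-TZVP to the tenth. On the same geometries the more reliable ωB97M-V/def2-TZVP gives this step a reaction energy of -52.6 kcal/mol.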